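Let us put the step on the board and look at it for a while: `C[CH:5]=[N+:6]=[N-:3].C[C:2](C)=[CH:1]C1OCCO1>>C[C@H:5]1[N:6]=[N:3][C@H:1](C2OCCO2)[C:2]1(C)C`. The forecaster thought that this alkene would be a mediocre electronic match for the diazo compound, with only a weakly withdrawing acetal group on C1. As drawn, from left to right, this step is a 1,3-dipolar cycloaddition of a diazo compound to an alkene. Partner A is `C[CH:5]=[N+:6]=[N-:3]`, which bears N3, C5 and N6, and partner B is `C[C:2](C)=[CH:1]C1OCCO1`, which bears C1 and C2.

Let us walk around the drawing before anything else. In partner A, C5 carries a methyl group and one hydrogen, N6 stands in the middle of the chain, and N3 is its terminal atom. In partner B, C2 carries two methyl groups, while C1 carries one hydrogen and a five-membered ring of three carbons and two oxygens. Two bonds form, C5-C2 and N3-C1, and the product is a five-membered ring with a double bond between N6 and N3. C5-N6 drops to a single bond, and C2-C1 drops to a single bond. C2 ends up as a quaternary carbon.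

Now let us follow the forecaster's thinking on the height of the barrier. The forecaster reasoned that the substituents would push the barrier upward. It argued that the two methyl groups on C2 and the methyl group on C5 would make the new carbon-carbon bond harder to form, and that the acetal ring on C1 would add to the burden at the nitrogen end. It expected the free-energy barrier to carry the cost of two molecules losing their freedom on top of the electronic barrier.

The forecaster then turned to the geometry. It expected two tendencies to oppose each other at C5-C2. It reasoned that the nucleophilic diazo carbon would tend to lead and shorten that bond, while the gem-dimethyl carbon would resist close approach and lengthen it. The forecaster concluded that these two effects would roughly cancel. It expected the carbon-carbon bond to be slightly the more advanced of the two. Both forming bonds should be somewhat long because the ring closure would be strongly exergonic. The forecaster judged that all this would leave the transition state central.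

Now we go to the calculation. Unless something else is named, an energy here is a free energy (low modes after Grimme, 1 atm) at ωB97M-V/def2-TZVP on geometries from B3LYP-D3(BJ)/def2-SVP in the gas phase and a barrier is counted from the separated molecules. The path has a single stage.

We begin with the carbon-carbon bond, where the optimised structures have C5-C2 measuring 1.55 Å at the product end of the path and C5-C2 measuring 2.24 Å at the transition state. The forecast of 2.30 Å for C5-C2 turned out 0.06 Å too long, which counts as a hit. Across the ring, on the nitrogen side, the calculation has N3-C1 measuring 1.50 Å at the product end of the path and N3-C1 measuring 2.31 Å at the transition state. The forecast of 2.40 Å for N3-C1 turned out 0.09 Å too long, which counts as a hit.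

Lengths are one gauge of the saddle point, and we have room on the board for another. The charges are IAO charges and the bond orders are of Wiberg's kind, in the IAO basis, at B3LYP-D3(BJ)/def2-SVP. On this scale the calculation finds C5-C2 with a bond order of 0.35 at the transition state and N3-C1 with a bond order of 0.28. Alongside them we have C5-N6 with a bond order of 1.26, C2-C1 with a bond order of 1.51 and N6-N3 with a bond order of 2.28. As for the new bonds, C5-C2 stands at 36% of its change in bond order, and N3-C1 stands at 29% of its change in bond order. The two forming bonds have made 33% of their change in bond order on average. The blind forecast that the transition state would be central does not hold: this is an early transition state.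

What about the electrons at this point? Partner A has given up 0.10 e of charge at the transition state, and partner B has taken up 0.10 e of charge at the transition state. At the carbon end of the dipole we go from -0.25 e on C5 at the reactant end of the path to -0.12 e on C5 at the transition state. At the nitrogen end we go from -0.19 e on N3 at the reactant end of the path to -0.09 e on N3 at the transition state. Looking at the frontier orbitals of the separate molecules, the gap from the HOMO of partner A to the LUMO of partner B at B3LYP-D3(BJ)/def2-SVP, 5.8 eV, is larger than the gap from the HOMO of partner B to the LUMO of partner A at B3LYP-D3(BJ)/def2-SVP, 5.5 eV.

Next comes the price of bending the two molecules into their saddle-point shapes. The electronic distortion energy of partner B at B3LYP-D3(BJ)/def2-SVP in the gas phase, 10.4 kcal/mol, is smaller than that of partner A, 18.6 kcal/mol. On the same footing, the 18.6 kcal/mol of electronic energy to distort partner A, the 10.4 kcal/mol of electronic energy to distort partner B and the electronic interaction energy of -18.5 kcal/mol between them add up to the barrier of 10.5 kcal/mol in electronic energy above the separated molecules at B3LYP-D3(BJ)/def2-SVP in the gas phase.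

We can now mark the two ends of the path on the board. Between them the step shows a -22.5 kcal/mol reaction energy in free energy (low modes after Grimme, 1 atm) between the separate, relaxed molecules of the two sides at ωB97M-V/def2-TZVP//B3LYP-D3(BJ)/def2-SVP in the gas phase.

That leaves the climb in free energy, the last thing on our board. Level after level on the same structures (the saddle point and the minima on both sides, from B3LYP-D3(BJ)/def2-SVP), the barrier in free energy (low modes after Grimme, 1 atm) above the separated molecules in the gas phase reads 26.2 kcal/mol at B3LYP-D3(BJ)/def2-SVP, 28.7 kcal/mol at M06-2X/6-311+G(d,p), 27.7 kcal/mol at M06-2X/6-31G(d), 30.1 kcal/mol at ωB97X-D/6-311+G(d,p) and 29.8 kcal/mol at ωB97M-V/def2-TZVP. The blind forecast of 29.0 kcal/mol for the barrier in free energy (low modes after Grimme, 1 atm) above the separated molecules at ωB97M-V/def2-TZVP//B3LYP-D3(BJ)/def2-SVP in the gas phase turned out 0.8 kcal/mol too low, which counts as a hit.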